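`C[N:7](C)C.C1CC[CH:4]([Br:2])C1`

Notes to self, starting from the drawing. N7 carries three methyl groups. The other partner is a five-membered carbon ring with one bromine on it. C4 carries Br2 and one hydrogen, and both of its ring neighbours are methylene groups. The step as drawn is `C[N:7](C)C.C1CC[CH:4]([Br:2])C1>>C[N+:7](C)(C)[CH:4]1CCCC1.[Br-:2]`. As drawn, from left to right, this step is a Menshutkin reaction (an amine with an alkyl halide). N7-C4 forms and C4-Br2 breaks in this one step. Two neutral molecules stand on the left, and a cation and a bromide anion stand on the right.

From the structures alone, one would expect a few things. The forecaster reasoned that C4 would be harder to reach from the back than a methyl or primary carbon. It expected the ring methylenes to hinder the approach. It also expected the three methyl groups on N7 to add to that. The forecaster judged that a good neutral nucleophile and a good leaving group would pull the other way. It thought the polar continuum should help the charge-separated transition state as well. The forecaster concluded that the barrier would come from the balance of these effects. For the overall step, it expected a favourable quaternization in a polar medium. The forecaster reasoned that the loss of the carbon-bromine bond would offset part of that gain.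

So, how high is the saddle point for N7 reaching C4? Barriers are counted from the separated molecules; the geometries were optimised in that medium too; unless something else is named they are given in electronic energy, in a conductor-like polarizable continuum model of acetonitrile, at ωB97M-V/def2-TZVP//B3LYP-D3(BJ)/ma-def2-SVP (with p functions on hydrogen). The calculation gives an 11.9 kcal/mol barrier in electronic energy above the separated molecules at ωB97M-V/def2-TZVP//B3LYP-D3(BJ)/ma-def2-SVP (with p functions on hydrogen) in a conductor-like polarizable continuum model of acetonitrile. The blind forecast of 24.0 kcal/mol for the barrier in electronic energy above the separated molecules at ωB97M-V/def2-TZVP//B3LYP-D3(BJ)/ma-def2-SVP (with p functions on hydrogen) in a conductor-like polarizable continuum model of acetonitrile was 12.1 kcal/mol too high.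

Now the same saddle point in other kinds of energy. With zero-point energy included, it has a 12.3 kcal/mol barrier in electronic energy with zero-point energy above the separated molecules at ωB97M-V/def2-TZVP//B3LYP-D3(BJ)/ma-def2-SVP (with p functions on hydrogen) in a conductor-like polarizable continuum model of acetonitrile. Enthalpy comes next, with a 12.5 kcal/mol barrier in enthalpy above the separated molecules at ωB97M-V/def2-TZVP//B3LYP-D3(BJ)/ma-def2-SVP (with p functions on hydrogen) in a conductor-like polarizable continuum model of acetonitrile. The harmonic free energy gives a 23.3 kcal/mol barrier in free energy (harmonic, 1 atm) above the separated molecules at ωB97M-V/def2-TZVP//B3LYP-D3(BJ)/ma-def2-SVP (with p functions on hydrogen) in a conductor-like polarizable continuum model of acetonitrile.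

The treatment of low modes after Grimme gives each vibration an entropy between that of a harmonic oscillator and that of a free rotor, closer to the rotor the softer the vibration, while zero-point energy and enthalpy stay harmonic.

That treatment yields a 24.0 kcal/mol barrier in free energy (low modes after Grimme, 1 atm) above the separated molecules at ωB97M-V/def2-TZVP//B3LYP-D3(BJ)/ma-def2-SVP (with p functions on hydrogen) in a conductor-like polarizable continuum model of acetonitrile. Changing the standard state gives a 21.4 kcal/mol barrier in free energy (harmonic, 1 M) above the separated molecules at ωB97M-V/def2-TZVP//B3LYP-D3(BJ)/ma-def2-SVP (with p functions on hydrogen) in a conductor-like polarizable continuum model of acetonitrile. The same change with the low-mode treatment gives a 22.1 kcal/mol barrier in free energy (low modes after Grimme, 1 M) above the separated molecules at ωB97M-V/def2-TZVP//B3LYP-D3(BJ)/ma-def2-SVP (with p functions on hydrogen) in a conductor-like polarizable continuum model of acetonitrile.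

Next, the geometries stay put and the functional and basis set change. The barrier in electronic energy above the separated molecules in a conductor-like polarizable continuum model of acetonitrile, always with the saddle point and the minima on both sides as optimised at B3LYP-D3(BJ)/ma-def2-SVP (with p functions on hydrogen), comes to 5.9 kcal/mol at B3LYP-D3(BJ)/ma-def2-SVP (with p functions on hydrogen), 7.3 kcal/mol at B3LYP-D3(BJ)/def2-TZVP, 12.3 kcal/mol at M06-2X/def2-TZVP, 11.0 kcal/mol at ωB97X-D/def2-TZVP and 11.9 kcal/mol at ωB97M-V/def2-TZVP.

Last comes the medium, in three comparisons. Going from the gas phase to a conductor-like polarizable continuum model of dichloromethane at B3LYP-D3(BJ)/ma-def2-SVP (with p functions on hydrogen), both on the geometries optimised in a conductor-like polarizable continuum model of acetonitrile, in electronic energy, lowers the barrier, counted from the separated molecules, by 6.9 kcal/mol. Going from the gas phase to a conductor-like polarizable continuum model of acetonitrile at B3LYP-D3(BJ)/ma-def2-SVP (with p functions on hydrogen), both on the geometries optimised in a conductor-like polarizable continuum model of acetonitrile, in electronic energy, lowers the barrier, counted from the separated molecules, by 7.9 kcal/mol. Going from the gas phase to a conductor-like polarizable continuum model of water at B3LYP-D3(BJ)/ma-def2-SVP (with p functions on hydrogen), both on the geometries optimised in a conductor-like polarizable continuum model of acetonitrile, in electronic energy, lowers the barrier, counted from the separated molecules, by 8.1 kcal/mol.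

Where does the step lead? The path ends with a reaction energy in electronic energy between the minima at the two ends of the path at B3LYP-D3(BJ)/ma-def2-SVP (with p functions on hydrogen) in a conductor-like polarizable continuum model of acetonitrile that comes to -28.4 kcal/mol. The calculation also has a reaction energy in electronic energy between the minima at the two ends of the path at ωB97M-V/def2-TZVP//B3LYP-D3(BJ)/ma-def2-SVP (with p functions on hydrogen) in a conductor-like polarizable continuum model of acetonitrile that comes to -27.3 kcal/mol. Next stands a reaction energy in electronic energy between the separate, relaxed molecules of the two sides at ωB97M-V/def2-TZVP//B3LYP-D3(BJ)/ma-def2-SVP (with p functions on hydrogen) in a conductor-like polarizable continuum model of acetonitrile that comes to -24.6 kcal/mol. The blind forecast of -9.0 kcal/mol for the reaction energy in electronic energy between the separate, relaxed molecules of the two sides at ωB97M-V/def2-TZVP//B3LYP-D3(BJ)/ma-def2-SVP (with p functions on hydrogen) in a conductor-like polarizable continuum model of acetonitrile was 15.6 kcal/mol too high.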